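In `C[N-:3][N+:7]#[C:4]C(F)(F)F.COC[C:8](C)=[CH2:5]>>COC[C@:8]1(C)[N:3](C)[N:7]=[C:4](C(F)(F)F)[CH2:5]1` the bonds to be made are C4-C5 and N3-C8. C5-C8 drops to a single bond, and C4-N7 drops from a triple to a double bond. The drawn product, `COC[C@@:8]1(C)[CH2:5][C:4](C(F)(F)F)=[N:7][N:3]1C`, holds a ring of five atoms: N3, N7, C4, C5 and C8.

What is varied, and where does it sit? The molecule `C[N-:3][N+:7]#[C:4]C(F)(F)F` stays as it is in both members, with a methyl group on N3 and the trifluoromethyl group on C4. In its partner `[CH2:5]=[C:8](C)COC`, C8 bears a methyl group and the methoxymethyl group. The second member starts from `[CH2:5]=[C:8](C)N(C)C(C)=O`, where the acetyl(methyl)amino group takes that place on C8. The methoxymethyl group is tied to C8 by a carbon atom, the acetyl(methyl)amino group by its nitrogen atom. C8 is one end of the new bond N3-C8, so the change sits directly on a reacting atom. The other new bond, C4-C5, lies one atom further off. Three questions are open. How high is the barrier with each group? What do the two new bonds look like at each transition state? Where does each step end?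

The barrier comes first. Here the level is ωB97M-V/def2-TZVP//B3LYP-D3(BJ)/def2-SVP in the gas phase, energies are told in electronic energy and a barrier is measured from the separated molecules, save where something else is named. In the calculation, from the acetyl(methyl)amino member to the methoxymethyl member the barrier in electronic energy above the separated molecules at ωB97M-V/def2-TZVP//B3LYP-D3(BJ)/def2-SVP in the gas phase goes up by 1.5 kcal/mol, from 4.9 kcal/mol to 6.4 kcal/mol.

The group stands on C8. The bond to ask about next is N3-C8. How long is it at each transition state? In the optimised structures, N3-C8 at the transition state of the acetyl(methyl)amino member, 2.70 Å, is longer than that bond at the transition state of the methoxymethyl member, 2.57 Å.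

C5 is the methylene end, bonded to C8. How long is C4-C5, the new bond at that end? The computed geometries have it that C4-C5 at the transition state of the methoxymethyl member, 2.32 Å, is longer than that bond at the transition state of the acetyl(methyl)amino member, 2.27 Å.

By bond order is meant the Wiberg bond order in the IAO basis, at B3LYP-D3(BJ)/def2-SVP. How far have the two new bonds come at the transition state? On that measure, the mean share of their change in bond order that the two forming bonds have made at the transition state of the acetyl(methyl)amino member, 18%, and that at the transition state of the methoxymethyl member, 19%, are about the same. On the path as a whole, the transition state is early in both members.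

How evenly do the two new bonds change on their way to the ring? The calculation finds that the synchronicity at the transition state of the acetyl(methyl)amino member, 0.61, is smaller than that at the transition state of the methoxymethyl member, 0.81.

Where does each step end? Each path closes its ring, and for these two end points the reaction energy in electronic energy between the separate, relaxed molecules of the two sides at ωB97M-V/def2-TZVP//B3LYP-D3(BJ)/def2-SVP in the gas phase for the acetyl(methyl)amino member, -72.8 kcal/mol, is higher than that for the methoxymethyl member, -75.5 kcal/mol.

One comparison of the two barriers remains: the barrier in electronic energy above the separated molecules at B3LYP-D3(BJ)/def2-SVP in the gas phase for the acetyl(methyl)amino member, -1.1 kcal/mol, is lower than that for the methoxymethyl member, 1.3 kcal/mol.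

Which way does the N3-C8 distance at the transition state go with the barrier in this pair?

In this pair the lower barrier in electronic energy above the separated molecules at ωB97M-V/def2-TZVP//B3LYP-D3(BJ)/def2-SVP in the gas phase goes with the longer N3-C8 distance at the transition state.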